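`C[C:9]#[C:1]C.C1CC1[S:5][OH:7]>>C/[CH:9]=[C:1](\C)[S@@:5](C1CC1)=[O:7]`

`C[C:9]#[C:1]C.Fc1c(F)c(F)c([S:5][OH:7])c(F)c1F>>C/[CH:9]=[C:1](\C)[S@:5](c1c(F)c(F)c(F)c(F)c1F)=[O:7]`

The two reactions shown share their class: either one, taken from left to right as drawn, is a syn addition of a sulfenic acid to an alkyne over five centres, giving the vinyl sulfoxide.

One change separates the two structures: the group on S5 is cyclopropyl in the cyclopropyl member and pentafluorophenyl in the pentafluorophenyl member. The cyclopropyl group is a three-membered carbon ring joined to S5 through one ring carbon. The pentafluorophenyl group is a six-membered carbon ring, also joined to S5 through one ring carbon, with a fluorine on each of the other five.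

Left-hand side of each reaction: two molecules. One is the alkyne, with a triple bond between C1 and C9 and a methyl group on each of those carbons. The other is the sulfenic acid, where S5 carries the changed group and O7, and O7 carries H7. Right-hand side: one molecule, the vinyl sulfoxide.

The bond changes are the same in both members. New on the right are C9-H7 and C1-S5. Gone from the left is O7-H7. C9-C1 is drawn triple on the left and double on the right. The sulfur-oxygen bond is drawn single on the left and double on the right.

The changed group sits directly on S5 on both sides, so it stands on an atom whose bonds change. S5 alone lies between it and O7 on both sides, and between it and C1 on the right.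

Only the level changes; the reaction energies stay electronic and in the gas phase; both reaction energies are defined alike: the difference between the separate, relaxed molecules of the two sides, with the left-hand side subtracted; the same structures, those optimised at B3LYP-D3(BJ)/def2-SVP, are used at both levels; two reaction energies within 1.0 kcal/mol of each other are too close to call; otherwise the more negative one is named as the lower.

At M06-2X/def2-TZVP the reaction energy of the cyclopropyl member is -24.5 kcal/mol and that of the pentafluorophenyl member -19.6 kcal/mol; the cyclopropyl member's reaction energy is the lower of the two, by 4.9 kcal/mol.

Taken at ωB97M-V/def2-TZVP, the reaction energy is -27.6 kcal/mol in the cyclopropyl member's case and -23.7 kcal/mol in the pentafluorophenyl member's; the two differ by 3.9 kcal/mol, with the cyclopropyl member the lower.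

Subtracting the cyclopropyl member's reaction energy from the pentafluorophenyl member's gives the energy of a formal exchange: the pentafluorophenyl member's reaction forwards, the cyclopropyl member's backwards.

Between M06-2X/def2-TZVP and ωB97M-V/def2-TZVP the shifts in reaction energy are -3.1 kcal/mol for the cyclopropyl member, -4.1 kcal/mol for the pentafluorophenyl member; that takes the difference from +4.9 kcal/mol to +3.9 kcal/mol: a change of 1.0 kcal/mol.

From 172 reactions of this class 217 pairs were formed and counted: this change of level shifts a reaction energy by 2.9 kcal/mol and the difference within a pair by 0.2 kcal/mol, median sizes; in eight pairs out of ten the difference changes by at most 0.6 kcal/mol; a lower member is named at M06-2X/def2-TZVP in 139 pairs; at ωB97M-V/def2-TZVP that member stays lower in 132, gives way in none, and the call is too close in 7; this pair is part of that count.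

Looking ahead to the next pair of this class, the difference at M06-2X/def2-TZVP is kept as the estimate at ωB97M-V/def2-TZVP, with 0.6 kcal/mol either way covering eight cases out of ten; of the 139 ranked pairs the ranking survives in 132; the 0.2 kcal/mol of a difference compares with 2.9 kcal/mol for a reaction energy on its own: at least double; what is measured is the change of level, not the error of either level.

This pair's own difference changes by 1.0 kcal/mol between the two settings, outside the rule's 0.6 kcal/mol; the ranking is the same both times: the cyclopropyl member lies lower at M06-2X/def2-TZVP and at ωB97M-V/def2-TZVP.

How often such an estimate holds was counted on some computed cases of the class; for further cases it may hold less often.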